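`c1ccc([CH:9]=[N+:6]=[N-:2])cc1.N#CC[C:7]#[CH:8]>>N#CC[C:7]1=[CH:8][C@H:9](c2ccccc2)[N:6]=[N:2]1`

`[CH2:9]=[N+:6]=[N-:2].N#CC[C:7]#[CH:8]>>N#CC[C:7]1=[CH:8][CH2:9][N:6]=[N:2]1`

Each of the two reactions drawn here, read from left to right, is a 1,3-dipolar cycloaddition of a diazo compound to an alkyne.

The alkyne stays the same in both reactions: C8 is its terminal carbon and carries one hydrogen, while C7 carries a methylene group that ends in a cyano group. The diazo unit is also common to both, a chain of three atoms with C9 at the carbon end, N6 in the centre with a positive formal charge, and N2 at the end with a negative formal charge. In the phenyl member and the hydrogen member alike, two bonds form, C9-C8 and N2-C7. No bond breaks as drawn: C9-N6 drops to a single bond, and C8-C7, a triple bond in the alkyne, drops to a double bond. The one group that is changed sits directly on C9, an atom of the new bond C9-C8. The phenyl member has a phenyl ring there and the hydrogen member has a hydrogen; a further hydrogen on C9 is common to both. Each product has a five-membered ring of C9, N6, N2, C7 and C8, with a carbon-carbon double bond and a nitrogen-nitrogen double bond. The cyano-bearing side chain stands on C7. In the phenyl product C9 is a stereocentre bearing the phenyl ring, and in the hydrogen product it is a methylene group.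

Each structure is the one optimised at B3LYP-D3(BJ)/def2-SVP, whatever the level of its energy; no lower barrier is named where the two lie within 1.0 kcal/mol; a barrier means, for both members, the height above the separated molecules; the numbers compared are electronic energies in the gas phase. At B3LYP/def2-SVP, the phenyl member has a barrier of 17.0 kcal/mol and the hydrogen member one of 15.5 kcal/mol, a gap of 1.5 kcal/mol with the hydrogen member as the lower. For the phenyl member the barrier at B3LYP-D3(BJ)/def2-SVP is 10.8 kcal/mol, for the hydrogen member it is 11.0 kcal/mol: the two lie 0.2 kcal/mol apart, too close to call. Set against B3LYP/def2-SVP, B3LYP-D3(BJ)/def2-SVP moves the phenyl member's barrier by -6.2 kcal/mol and the hydrogen member's by -4.5 kcal/mol; the hydrogen member's barrier less the phenyl member's makes a gap of -1.5 kcal/mol before the change and of +0.2 kcal/mol after, a move of 1.7 kcal/mol. Taking the counted pairs of the class together, 327 pairs of 313 reactions, the same change of level moves a barrier by 6.9 kcal/mol in the median and a pair's gap by 0.7 kcal/mol, sizes without sign; eight of ten gaps move by 1.8 kcal/mol or less; among the 238 pairs with a called gap at B3LYP/def2-SVP the order is the same at B3LYP-D3(BJ)/def2-SVP for 184, the other way round for 11 and too close to call for 43; the count takes in this pair too. If a further pair of this class is in question, take the gap at B3LYP/def2-SVP as the estimate of the gap at B3LYP-D3(BJ)/def2-SVP, usually to within 1.8 kcal/mol; a single barrier is another matter: its median move, 6.9 kcal/mol, is at least twice the gap's, 0.7 kcal/mol; the 1.8 kcal/mol comes from the spread of the gaps' moves and says nothing of the error of either level. This pair's own move of the gap, 1.7 kcal/mol, lies within the 1.8 kcal/mol that covers eight cases of ten; and the order that is called at B3LYP/def2-SVP cannot be called at B3LYP-D3(BJ)/def2-SVP.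

How often such an estimate holds was counted on some computed cases of the class; for further cases it may hold less often.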